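A: Read the groups off the drawing first: `CC[C:5](=[O:4])/[CH:2]=[C:6](/C)[O:7][C:1](=O)c1ccc(Cl)cc1>>CC/[C:5]([O:4][C:1](=O)c1ccc(Cl)cc1)=[CH:2]/[C:6](C)=[O:7]`. On the left, C5 carries the ethyl group and the ketone oxygen O4. C6 carries the methyl group and O7, and O7 carries C1, the carbonyl carbon of the chlorobenzoyl group. C2 stands between C5 and C6 and bears one hydrogen.

B: And on the right?

A: C1 now sits on O4, and O7 is the ketone oxygen on C6. The ethyl and methyl groups stay where they were.

B: Which bonds change as drawn?

A: O4-C1 forms and O7-C1 breaks. C5-C2 and C6-O7 each rise to a double bond, while O4-C5 and C2-C6 each drop to a single bond. The step drawn here, read from left to right, is a 1,5-shift of an acyl group between the two oxygens of an enol ester of a 1,3-dicarbonyl compound.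

B: What would one expect for the height of the climb?

A: The forecaster pictured C1 turning tetrahedral and bound to both oxygens at once. It reasoned that this would be what the barrier pays for, with the ester carbon-oxygen bond partly broken at that point. The forecaster thought the chlorine-bearing ring would help C1 only modestly.

B: And the balance between the two sides?

A: The forecaster judged the two sides to be near mirror images, each with a ketone conjugated to an enol ester. It reasoned that an ethyl group would stabilise a ketone carbonyl slightly more than a methyl group, so moving the ketone to the methyl-bearing carbon should make the step almost thermoneutral and slightly uphill.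

B: Now the calculation. How high is the climb?

A: First the convention: unless something else is named, an energy here is an electronic energy at ωB97M-V/def2-TZVP on geometries from B3LYP-D3(BJ)/def2-SVP in the gas phase, and a barrier is counted from the reactant at its lowest located minimum. The calculation gives a barrier of 16.2 kcal/mol in electronic energy above the reactant at its lowest located minimum at ωB97M-V/def2-TZVP//B3LYP-D3(BJ)/def2-SVP in the gas phase. The blind forecast of 28.0 kcal/mol for the barrier in electronic energy above the reactant at its lowest located minimum at ωB97M-V/def2-TZVP//B3LYP-D3(BJ)/def2-SVP in the gas phase came out 11.8 kcal/mol too high.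

B: What do the other kinds of energy show?

A: Zero-point energy brings a barrier of 15.5 kcal/mol in electronic energy with zero-point energy above the reactant at its lowest located minimum at ωB97M-V/def2-TZVP//B3LYP-D3(BJ)/def2-SVP in the gas phase. Enthalpy shows a barrier of 15.2 kcal/mol in enthalpy above the reactant at its lowest located minimum at ωB97M-V/def2-TZVP//B3LYP-D3(BJ)/def2-SVP in the gas phase. The harmonic treatment shows a barrier of 16.1 kcal/mol in free energy (harmonic, 1 atm) above the reactant at its lowest located minimum at ωB97M-V/def2-TZVP//B3LYP-D3(BJ)/def2-SVP in the gas phase.

B: A free energy carries a standard state. What is that?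

A: It is the reference state of each species in a free energy, a reference concentration for a dissolved species and a reference pressure for a gas. On the other standard state, the harmonic treatment shows a barrier of 16.1 kcal/mol in free energy (harmonic, 1 M) above the reactant at its lowest located minimum at ωB97M-V/def2-TZVP//B3LYP-D3(BJ)/def2-SVP in the gas phase.

B: Same geometries, other levels?

A: With the saddle point and the minima on both sides kept as optimised at B3LYP-D3(BJ)/def2-SVP, the barrier in electronic energy above the reactant at its lowest located minimum in the gas phase comes to 15.4 kcal/mol at B3LYP-D3(BJ)/def2-SVP, 14.6 kcal/mol at B3LYP-D3(BJ)/6-31G(d), 15.1 kcal/mol at B3LYP-D3(BJ)/def2-TZVP and 16.2 kcal/mol at ωB97M-V/def2-TZVP.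

B: And a continuum solvent?

A: For acetonitrile, going from the gas phase to the SMD (solvation model based on density) continuum model of acetonitrile at B3LYP-D3(BJ)/def2-SVP, in electronic energy, moves the barrier, counted from the reactant at its lowest located minimum, by 0.1 kcal/mol, which counts as about the same.

B: Where does the step lead?

A: The path has a 0.4 kcal/mol reaction energy in electronic energy between the minima at the two ends of the path at ωB97M-V/def2-TZVP//B3LYP-D3(BJ)/def2-SVP in the gas phase. The blind forecast of 0.5 kcal/mol for the reaction energy in electronic energy between the separate, relaxed molecules of the two sides at ωB97M-V/def2-TZVP//B3LYP-D3(BJ)/def2-SVP in the gas phase came out 0.1 kcal/mol too high, which counts as a hit.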